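`C[Si](C)(C)[C@H:1]1[CH:3]=[CH:4][O:2]1>>C[Si](C)(C)/[CH:1]=[CH:3]\[CH:4]=[O:2]`

`Br[C@@H:1]1[CH:3]=[CH:4][O:2]1>>Br/[CH:1]=[CH:3]\[CH:4]=[O:2]`

As drawn, from left to right, either reaction is a four-electron ring opening of a 2H-oxete.

The trimethylsilyl member and the bromo member share one four-membered ring of C1, C3, C4 and O2: the oxygen atom O2 is bonded to the saturated carbon C1 and to the alkene carbon C4, and C3 and C4 are joined by a double bond. C1 carries one hydrogen and one substituent. In both reactions the O2-C1 bond breaks and the ring opens; no bond forms. O2-C4 rises to a double bond, C3-C1 rises to a double bond, and C4-C3 drops to a single bond. The one change is the group on C1: a trimethylsilyl group in the trimethylsilyl member, a bromine atom in the bromo member. That group sits directly on C1, an end of the breaking bond. Each product is an open-chain aldehyde with C4 as the carbonyl carbon and O2 as its oxygen, the group standing on C1, cis to C4 across C1-C3.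

Both media are asked on one set of geometries, optimised in the gas phase; the two barriers have one kind of zero: the reactant at its lowest located minimum; which barrier is the lower is said only for gaps over 1.0 kcal/mol; the numbers compared are electronic energies at B3LYP-D3(BJ)/def2-SVP. In the gas phase one finds a barrier of 23.8 kcal/mol for the trimethylsilyl member and of 30.3 kcal/mol for the bromo member; between the two lies a gap of 6.5 kcal/mol, the trimethylsilyl member being the lower. The barriers in a conductor-like polarizable continuum model of toluene are 23.4 kcal/mol for the trimethylsilyl member and 29.9 kcal/mol for the bromo member, a gap of 6.5 kcal/mol with the trimethylsilyl member as the lower. From the gas phase to the conductor-like model of toluene the trimethylsilyl member's barrier moves by -0.4 kcal/mol and the bromo member's by -0.4 kcal/mol: taken as the bromo member's barrier less the trimethylsilyl member's, the gap is +6.5 kcal/mol before the change and after, no move to the tenth. Among 368 counted pairs that 264 reactions of the class form, by size, the median move is 1.0 kcal/mol for a barrier and 0.2 kcal/mol for a gap, and eight gaps of ten move by 0.5 kcal/mol or less; the order that is called in the gas phase, in 296 pairs, stands in the conductor-like model of toluene in 289, is turned round in none and is too close to call in 7; this pair is one of those counted. When a further pair of the class is taken up, take the gap in the gas phase as the estimate of the gap in the conductor-like model of toluene, usually to within 0.5 kcal/mol; the barriers themselves move at least twice as far: 1.0 kcal/mol in the median against 0.2 kcal/mol; how true the continuum model is lies outside these numbers. With 0.0 kcal/mol, the move of this pair's gap lies within the 0.5 kcal/mol that eight of ten keep; the pair's order holds: the trimethylsilyl member has the lower barrier in the gas phase and in the conductor-like model of toluene.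

How often such an estimate holds was counted on some computed cases of the class; for further cases it may hold less often.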